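We begin at the reactant end of the path, with the open chain on the board, and we write the whole step out: `C[C:8](/[CH:7]=[C:5](/c1ccccn1)[CH:3]=[CH2:4])=[C:6]=O>>C[C:8]1=[CH:7][C:5](c2ccccn2)=[CH:3][CH2:4][C:6]1=O`. As drawn, from left to right, this step is a six-electron ring closure of a dienylketene to a cyclohexa-2,4-dienone.

Let us read the left side along the chain. C6 is the ketene carbon, doubly bonded to its oxygen and to C8. C8 carries the methyl group and is joined by a single bond to C7. C7 is doubly bonded to C5. C5 carries the pyridine ring and is joined by a single bond to C3, and C3 is doubly bonded to the methylene end, C4.

On the right side the chain has become a six-membered ring. Its atoms are C6, C8, C7, C5, C3 and C4. The oxygen stays on C6, the methyl group stays on C8 and the pyridine ring stays on C5. One bond forms, C6-C4. Within the ring, C8-C7 rises to a double bond and C5-C3 rises to a double bond. C6-C8 drops to a single bond, C7-C5 drops to a single bond, and C3-C4 drops to a single bond.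

Two conventions go on the board now. Barriers are counted from the minimum at the reactant end of the path; unless something else is named they are given in electronic energy, in the gas phase, at B3LYP-D3(BJ)/def2-SVP. The bond orders are of Wiberg's kind, in the IAO basis.

We keep our eye on C4 and C6. 5% into the stretch of the path in which the bonds change, the electronic energy at B3LYP-D3(BJ)/def2-SVP in the gas phase stands at 3.2 kcal/mol above the minimum at the reactant end of the path; C6-C4 is 2.57 Å long (bond order 0.08).

Where does the transition state lie? The transition state comes at 37% of the stretch of the path in which the bonds change.

How high does it stand? The calculation finds a barrier in electronic energy above the minimum at the reactant end of the path at B3LYP-D3(BJ)/def2-SVP in the gas phase that comes to 5.9 kcal/mol. Beside it we place a barrier in electronic energy above the minimum at the reactant end of the path at ωB97M-V/def2-TZVP//B3LYP-D3(BJ)/def2-SVP in the gas phase that comes to 9.5 kcal/mol.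

Is this saddle point early or late? Judged by how far the bond change has come at the transition state, 25% (under 40% early, over 60% late), the transition state is early; the per cent of the stretch says where it lies on the way, which is another measure.

Where does C6-C4 reach the middle of its change? C6-C4 reaches half of its change at 55% of the stretch of the path in which the bonds change. The path runs in one stage.

We return to C6 and C4 once more. 96% into the stretch of the path in which the bonds change, the electronic energy at B3LYP-D3(BJ)/def2-SVP in the gas phase stands at 22.5 kcal/mol below the minimum at the reactant end of the path; C6-C4 is 1.63 Å long (bond order 0.91).

At 96% of that stretch the path is not yet at its end: the energy there lies 10.0 kcal/mol above the minimum at the product end of the path. The whole step carries a reaction energy in electronic energy between the minima at the two ends of the path at B3LYP-D3(BJ)/def2-SVP in the gas phase that comes to -32.5 kcal/mol.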